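`CCC[CH2:9][OH:8].C[C:2](CF)=[O:5]`

C9 carries a propyl group, the oxygen O8 and the hydrogen H9, and O8 in turn carries H8. C2 bears a methyl group and a fluoromethyl group, with O5 doubly bonded to it. We put the whole reaction on the board: `CCC[CH2:9][OH:8].C[C:2](CF)=[O:5]>>CCC[CH:9]=[O:8].C[C@@H:2](CF)[OH:5]`. As drawn, from left to right, this step is an uncatalysed transfer of two hydrogens from an alcohol to a carbonyl group.

Reading across the arrow, we see H9 leave C9 for C2 and H8 leave O8 for O5. So H9-C2 and H8-O5 form, while H9-C9 and O8-H8 break. C9-O8 rises to a double bond and C2-O5 drops to a single bond.

Now we hear what a forecaster would say from the structures alone. The forecaster reasoned that one transition state would carry both transfers. It argued that no intermediate could form because neither a free alkoxide nor a free carbocation would be viable. The forecaster pictured the loss of H9-C9 and the gain of H9-C2 as two faces of one motion, so it expected the two bonds to change together. Oxidising the alcohol should cost energy, and reducing the ketone should pay it back, so the transition state should be central. The forecaster reasoned that two bonds reorganising at once would raise the barrier, and it thought that the fluoromethyl group would lower it.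

Let us fix our terms and then walk the path. For the energies, the setting, unless another is named: electronic energy, B3LYP-D3(BJ)/def2-SVP, the gas phase, with a barrier measured from the complex of the two partners. For the bonds, by bond order is meant the Wiberg bond order in the IAO basis, by charge the IAO charge.

How many stages does the path have? The blind forecast that the path would run in one stage holds: the path has a single stage.

Our eye goes to H9 and H8: the point at 3% of the stretch of the path in which the bonds change has an electronic energy at B3LYP-D3(BJ)/def2-SVP in the gas phase of 11.8 kcal/mol above the complex of the two partners, with 1.89 Å for H9-C2 (bond order 0.05), 1.62 Å for H8-O5 (0.11), 1.11 Å for H9-C9 (0.88), 0.98 Å for O8-H8 (0.76).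

Where does the transition state lie? The transition state lies at 48% of the stretch of the path in which the bonds change. The climb to that saddle comes out as a barrier of 34.9 kcal/mol in electronic energy above the complex of the two partners at ωB97M-V/def2-TZVP//B3LYP-D3(BJ)/def2-SVP in the gas phase. The path's own figure is a barrier of 30.3 kcal/mol in electronic energy above the complex of the two partners at B3LYP-D3(BJ)/def2-SVP in the gas phase. The blind forecast of 36.0 kcal/mol for the barrier in electronic energy above the complex of the two partners at B3LYP-D3(BJ)/def2-SVP in the gas phase lies 5.7 kcal/mol over the calculated value.

How far have the four bonds moved at the saddle? The blind forecast that the transition state would be central holds: at the transition state the four forming and breaking bonds stand, on average, at 50% of their change in bond order; under 40% counts as early and over 60% as late, so it is central; the per cent of the stretch measures something else, the place on the way.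

Do H9-C9 and H9-C2 change one after the other? H9-C9 has made half of its change by 48% of the stretch of the path in which the bonds change, and H9-C2 has made half of its change by 49% of that stretch. The blind forecast that the two bonds would change together along the path is left without a verdict here.

Now we move our finger to H9-C2 and H8-O5: the point at 50% of the stretch of the path in which the bonds change has an electronic energy at B3LYP-D3(BJ)/def2-SVP in the gas phase of 30.1 kcal/mol above the complex of the two partners, with 1.31 Å for H9-C2 (bond order 0.50), 1.16 Å for H8-O5 (0.48), 1.37 Å for H9-C9 (0.42), 1.23 Å for O8-H8 (0.40).

From the point at 50% of that stretch the energy has 29.2 kcal/mol yet to fall to the minimum at the product end of the path. The step as a whole has a reaction energy that comes to 0.9 kcal/mol in electronic energy between the minima at the two ends of the path at B3LYP-D3(BJ)/def2-SVP in the gas phase.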